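Two bonds have to be made in `CC(=O)O/[CH:4]=[CH:7]/[CH:6]=[CH2:5].COC(=O)C[CH:3]=[O:2]>>COC(=O)C[C@@H:3]1[CH2:5][CH:6]=[CH:7][C@@H:4](OC(C)=O)[O:2]1`: C5-C3 and C4-O2. As drawn, from left to right, this step is a hetero-Diels-Alder reaction of a diene with a heterodienophile. As drawn, C3-O2 drops to a single bond, C5-C6 and C7-C4 each drop to a single bond, and C6-C7 rises to a double bond. The product carries a six-membered ring of C3, C5, C6, C7, C4 and O2, with the acetoxy group on C4 and the ester side chain on C3.

The drawing leaves open how high this step is. What is the barrier of one saddle point, and how many numbers can it carry? How does the number move with the kind of energy, with the level of theory and with the medium?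

For a start, the level is ωB97M-V/def2-TZVP//B3LYP-D3(BJ)/def2-SVP in the gas phase, the energies are given in electronic energy and a barrier is counted from the separated molecules, unless something else is named. The calculation gives the step a barrier of 17.5 kcal/mol at ωB97M-V/def2-TZVP//B3LYP-D3(BJ)/def2-SVP in the gas phase, in electronic energy, above the separated molecules.

Now the kind of energy changes, while the geometries stay in place. Zero-point energy is the vibrational energy that a molecule keeps even in its lowest vibrational state. With this term the step shows a barrier of 20.3 kcal/mol at ωB97M-V/def2-TZVP//B3LYP-D3(BJ)/def2-SVP in the gas phase, in electronic energy with zero-point energy, above the separated molecules. Enthalpy is the next kind, with a barrier of 18.9 kcal/mol at ωB97M-V/def2-TZVP//B3LYP-D3(BJ)/def2-SVP in the gas phase, in enthalpy, above the separated molecules. Free energy comes then, and the calculation places a barrier of 35.7 kcal/mol at ωB97M-V/def2-TZVP//B3LYP-D3(BJ)/def2-SVP in the gas phase, in free energy (harmonic, 1 atm), above the separated molecules on the step. A different treatment of the low modes gives a barrier of 35.8 kcal/mol at ωB97M-V/def2-TZVP//B3LYP-D3(BJ)/def2-SVP in the gas phase, in free energy (low modes after Grimme, 1 atm), above the separated molecules. The standard state is the last setting, and the harmonic treatment there shows a barrier of 33.8 kcal/mol at ωB97M-V/def2-TZVP//B3LYP-D3(BJ)/def2-SVP in the gas phase, in free energy (harmonic, 1 M), above the separated molecules. The low-mode treatment at that standard state gives a barrier of 33.9 kcal/mol at ωB97M-V/def2-TZVP//B3LYP-D3(BJ)/def2-SVP in the gas phase, in free energy (low modes after Grimme, 1 M), above the separated molecules.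

The level of theory is the next variable, on unchanged geometries: the barrier in electronic energy above the separated molecules in the gas phase, always with the saddle point and the minima on both sides as optimised at B3LYP-D3(BJ)/def2-SVP, comes to 10.1 kcal/mol at B3LYP-D3(BJ)/def2-SVP, 20.6 kcal/mol at B3LYP/6-31G(d), 18.2 kcal/mol at ωB97X-D/6-311+G(d,p) and 17.5 kcal/mol at ωB97M-V/def2-TZVP. How far do the other levels lie from the one that produced the geometries? With B3LYP-D3(BJ)/def2-SVP as the reference, B3LYP/6-31G(d)//B3LYP-D3(BJ)/def2-SVP gives a barrier, counted from the separated molecules, that is 10.5 kcal/mol higher, in electronic energy in the gas phase. In the same comparison, with B3LYP-D3(BJ)/def2-SVP as the reference, ωB97X-D/6-311+G(d,p)//B3LYP-D3(BJ)/def2-SVP gives a barrier, counted from the separated molecules, that is 8.1 kcal/mol higher, in electronic energy in the gas phase.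

A last question concerns the medium: how far does a continuum around the molecules move the barrier? For one solvent and one model, the barrier, counted from the separated molecules, rises by 1.8 kcal/mol on the way from the gas phase into a conductor-like polarizable continuum model of toluene, at B3LYP-D3(BJ)/def2-SVP, in electronic energy. In the second model for that solvent, the barrier, counted from the separated molecules, rises by 2.1 kcal/mol on the way from the gas phase into the SMD (solvation model based on density) continuum model of toluene, at B3LYP-D3(BJ)/def2-SVP, in electronic energy. For the other solvent, the barrier, counted from the separated molecules, rises by 3.0 kcal/mol on the way from the gas phase into a conductor-like polarizable continuum model of acetonitrile, at B3LYP-D3(BJ)/def2-SVP, in electronic energy. With its second model, the barrier, counted from the separated molecules, rises by 3.1 kcal/mol on the way from the gas phase into the SMD (solvation model based on density) continuum model of acetonitrile, at B3LYP-D3(BJ)/def2-SVP, in electronic energy.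

The step ends with a -18.9 kcal/mol reaction energy at B3LYP-D3(BJ)/def2-SVP in the gas phase, in electronic energy, between the minima at the two ends of the path. It also has a -23.9 kcal/mol reaction energy at ωB97M-V/def2-TZVP//B3LYP-D3(BJ)/def2-SVP in the gas phase, in electronic energy, between the minima at the two ends of the path.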